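The groups at the reacting atoms can be read off the reaction as drawn: `[CH3:1][OH:6].C[C:2](C)=[N:4]c1cccc(C#N)c1>>[CH2:1]=[O:6].C[CH:2](C)[NH:4]c1cccc(C#N)c1`.

As drawn, from left to right, this step is an uncatalysed transfer of two hydrogens from an alcohol to an imine.

What sits on the reacting atoms of the alcohol? The alcohol is methanol. Its carbon C1 bears three hydrogens, among them the named H1, and is joined by a single bond to O6, which bears H6. No other group stands on C1 or O6, and H6 and H1 sit on neighbouring atoms.

What sits on the reacting atoms of the imine? A double bond joins C2 to N4. C2 carries two methyl groups, N4 carries an aryl ring, and neither atom bears a hydrogen as drawn.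

What is that aryl ring? It is a benzene ring of six carbons. A cyano group sits on it, meta to the ring carbon that bears the imine nitrogen, and no bond of that group stands among those that change. Both reactants are neutral, with no formal charge on any atom as drawn.

Where does each hydrogen go? H1 passes from carbon to carbon: H1-C1 breaks and H1-C2 forms. H6 passes from oxygen to nitrogen: O6-H6 breaks and H6-N4 forms.

What happens to the bonds between the heavy atoms? C1-O6 rises to a double bond, and C2-N4 drops to a single bond.

What is new in the products? The alcohol has become formaldehyde, whose oxygen bears no hydrogen. The imine has become a secondary amine, with a new hydrogen on each of C2 and N4.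

Geometries from B3LYP-D3(BJ)/def2-SVP; on them electronic energies in the gas phase, barriers from the separated molecules.

Between B3LYP/def2-SVP and B3LYP-D3(BJ)/def2-SVP this step's barrier moves by -6.8 kcal/mol: from 26.1 kcal/mol to 19.3 kcal/mol.

Eight of ten of the 31 steps of its class computed alike show a move between -9.0 kcal/mol and -5.8 kcal/mol, with a median of -6.7 kcal/mol: this step lies inside that span.

What to allow for on a next step of this class computed alike: 2.3 kcal/mol around the barrier at B3LYP/def2-SVP with the class's median added, as in eight of ten or more of these steps.

For this step the sum is 19.4 kcal/mol and the barrier at B3LYP-D3(BJ)/def2-SVP 19.3 kcal/mol: 0.1 kcal/mol apart, within the allowance. On the same geometries the more reliable ωB97M-V/def2-TZVP gives this step a barrier of 31.0 kcal/mol.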